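Here is the drawing: `c1(Oc2n(nc(c2[CH:9]=[O:2])C)-c2ccccc2)c(C)cc(cc1)C.N1N([C:5]N2C=1CCC2)c1ccccc1.CO>>c1(ccccc1)-[n+]1nc2CCCn2[c:5]1[C@H:9](c1c(nn(c1Oc1ccc(C)cc1C)-c1ccccc1)C)[O-:2].CO`. On the substrate, C9 is an aldehyde carbon with one hydrogen, double-bonded to O2, and it hangs on a five-membered ring with two adjacent nitrogens. The ring carbons on either side of that attachment carry a methyl group and a dimethylphenoxy group, and the ring nitrogen next to the phenoxy carbon bears a phenyl group. On the phenyltriazolylidene, C5 is bonded to two ring nitrogens and nothing else. One of those nitrogens bears a phenyl group; the other is shared with a second five-membered ring. Methanol is drawn the same on both sides of the arrow. The change drawn is an addition of an N-heterocyclic carbene to an aldehyde, with methanol beside the oxygen. One bond forms, C9-C5, and no bond breaks as drawn. C9-O2 falls to a single bond. In the product, O2 carries a negative charge and the nitrogen bearing the phenyl group carries a positive one.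

How close are C9 and C5 in the transition structure? The calculation yields C9-C5 measuring 2.06 Å at the saddle, set beside C9-C5 measuring 1.52 Å at the end of the path. How much of a bond is there between those two carbons in that picture, and how much of the carbon-oxygen double bond remains? Wiberg bond orders come from GFN2-xTB. The saddle point shows a C9-C5 bond order of 0.37 at the saddle point and a C9-O2 bond order of 1.53.

Now for what a chemist planning this step asks next: how high is the climb, and where does the step come out? The energies and coordinates rest on a neural network potential, OrbMol v2. The potential approximates ωB97M-V/def2-TZVPD. A small network taught on like steps at the potential's target DFT level adjusted the electronic energies and left the geometries unchanged. The measure is gas-phase electronic energy, from the minimum on the reactant side; in that minimum the molecules form a single complex. The climb comes out as a barrier of 11.8 kcal/mol. The step as a whole comes with a reaction energy of 1.4 kcal/mol, from the first minimum to the last, where the products remain together as one complex. A single conformer and arrangement of the partners was followed, and a lower one may exist. The drawing leaves out a hydrogen bond from a hydroxyl hydrogen of the methanol to O2, present at the saddle point and at the end.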